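`COC(=O)[CH-:1][S@+:7](C)[CH2:5][C:4](Cl)=[CH2:9]`

A methyl ester group and a hydrogen sit on the carbanion carbon C1, and a chlorine sits on the alkene carbon C4, in the reaction as drawn: `COC(=O)[CH-:1][S@+:7](C)[CH2:5][C:4](Cl)=[CH2:9]>>COC(=O)[C@@H:1]([CH2:9][C:4](Cl)=[CH2:5])[S:7]C`. The step drawn here, read from left to right, is a [2,3]-sigmatropic rearrangement of an allylic sulfonium or ammonium ylide. The reactant, `[CH2:9]=[C:4](Cl)[CH2:5][S@@+:7](C)[CH-:1]C(=O)OC`, is a neutral molecule with two formal charges on neighbouring atoms: a negative charge on C1 and a positive charge on S7. S7 carries three carbon substituents, namely C1, a methyl group and the methylene carbon C5, and it is drawn with a defined configuration. C1 carries the ester carbonyl carbon, one hydrogen and S7. C5 is joined to C4, which bears the chlorine and is doubly bonded to the terminal methylene carbon C9. The reacting atoms make up an open chain that runs from C1 through S7, C5 and C4 to C9, and the two ends of this chain, C1 and C9, are unbonded in the reactant. Four bonds change. C9-C1 forms and joins those two ends, while C5-S7 breaks. C4-C5 rises to a double bond and C9-C4 drops to a single bond. Neither the ester group nor the methyl group on S7 takes part in any bond that changes, and the chlorine stays on C4. The product, `[CH2:5]=[C:4](Cl)[CH2:9][C@@H:1]([S:7]C)C(=O)OC`, carries no formal charges. Its C1 bears the methylthio group through S7, the ester group, one hydrogen and the new methylene neighbour C9, and it is drawn with a defined configuration. Its alkene now ends in C5. Both barriers are electronic energies in the gas phase, counted from the reactant at its lowest located minimum, on geometries from B3LYP-D3(BJ)/def2-SVP. -0.8 kcal/mol: by so much this step's barrier moves from B3LYP/def2-SVP, 8.6 kcal/mol, to B3LYP-D3(BJ)/def2-SVP, 7.8 kcal/mol. Among the 31 steps of its class computed alike the median move is -0.6 kcal/mol; between -1.5 kcal/mol and +0.1 kcal/mol lie eight of ten: this step lies inside that span. Add the class's median to a barrier at B3LYP/def2-SVP: in eight of ten or more of these steps the sum lay within 0.9 kcal/mol of the barrier at B3LYP-D3(BJ)/def2-SVP; on a next step of the class allow for as much. For this step the sum is 8.0 kcal/mol and the barrier at B3LYP-D3(BJ)/def2-SVP 7.8 kcal/mol: 0.2 kcal/mol apart, within the allowance; taken as it is, the barrier at B3LYP/def2-SVP misses that at B3LYP-D3(BJ)/def2-SVP by 0.8 kcal/mol; this step is itself among the 31 steps counted. B3LYP-D3(BJ)/def2-SVP puts this step's barrier too low: on the same geometries ωB97M-V/def2-TZVP gives 16.5 kcal/mol.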